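`C[C:2]#[N+:9][N-:8][C:6](OC(F)(F)F)=[CH2:7]`

On the reacting atoms as drawn, a methyl group stands on C2, a trifluoromethoxy group stands on C6 through its oxygen, and C7 is a terminal methylene carrying two hydrogens: `C[C:2]#[N+:9][N-:8][C:6](OC(F)(F)F)=[CH2:7]>>C[C:2]1=[N:9][N:8]=[C:6](OC(F)(F)F)[CH2:7]1`. As drawn, from left to right, this step is a 1,5-electrocyclisation of an N-vinyl nitrile imine.

The reactant is an open chain in which five atoms take part, in the sequence C2, N9, N8, C6, C7. The stretch from C2 to N8 is the nitrile imine unit, and C6 with C7 is the vinyl unit attached at N8. C2 is joined to N9 by a triple bond, and N9 bears a formal positive charge. N8 bears a formal negative charge and has single bonds to N9 and to C6. C6 and C7 share a double bond. The two formal charges stand on adjacent nitrogens, and the molecule as a whole is neutral. Both ends of the chain are carbons: C2 at the nitrile imine end, C7 at the vinyl end.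

Those two ends are the atoms that meet, and C2-C7 forms. C2-N9 passes from a triple bond to a double bond. C6-C7 drops to a single bond. N8-C6 rises to a double bond. N8-N9 is drawn as a single bond on both sides. The methyl group, the trifluoromethoxy group and the two hydrogens on C7 take no part in these bond changes as drawn.

The product is a neutral five-membered ring with no formal charges, in which C2 bears the methyl group and a double bond to N9, C6 bears the trifluoromethoxy group and a double bond to N8, and C7 is a ring methylene between them.

Both barriers count from the reactant at its lowest located minimum, at B3LYP-D3(BJ)/def2-SVP in the gas phase, with geometries and harmonic frequencies of that level; in this class one molecule passes through the saddle point. Zero-point energy is what a molecule's vibrations keep at absolute zero; a barrier takes in its change from starting point to saddle point. The barrier goes from 18.3 kcal/mol in electronic energy to 17.8 kcal/mol with zero-point energy: by -0.5 kcal/mol. 99 reactions of the class are counted: their median correction is -0.7 kcal/mol, and four of five run from -0.8 kcal/mol to -0.5 kcal/mol. Taking 0.7 kcal/mol off the electronic barrier of each of these reactions gave the one with zero-point energy to within 0.2 kcal/mol in at least four cases in five: the margin to keep. For this reaction the median correction gives 17.6 kcal/mol, the computed barrier 17.8 kcal/mol: a gap of 0.2 kcal/mol, inside the margin.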